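Exam question: follow the step below along its path, and give the position of the transition state and the height of the barrier.

As drawn, the reaction is `[CH:3]#[N+:9][CH2-:5].COc1ccc([C:8]#[CH:2])cc1>>COc1ccc([C:8]2=[CH:2][CH2:5][N:9]=[CH:3]2)cc1`. One molecule, `[CH:3]#[N+:9][CH2-:5]`, is a chain of three heavy atoms. C3 bears one hydrogen and is joined to N9 by a triple bond. N9 stands in the middle, bears no hydrogen and carries the formal positive charge. C5 is a methylene end with two hydrogens and the formal negative charge, joined to N9 by a single bond. The other molecule, `COc1ccc([C:8]#[CH:2])cc1`, is a terminal alkyne. C2 bears one hydrogen and is joined to C8 by a triple bond. C8 bears a benzene ring, and that ring carries a methoxy group in the para position.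

The molecule on the right of the arrow holds a ring of five atoms and carries no formal charges. Two bonds form: C3-C8 and C5-C2. C8-C2 and C3-N9 are each drawn triple on the left and double on the right. C3 and C2 each keep their one hydrogen, and C5 keeps both of its hydrogens.

As drawn, from left to right, this step is a 1,3-dipolar cycloaddition of a nitrile ylide to an alkyne.

Energies and bond orders come next. Here the level is B3LYP-D3(BJ)/def2-SVP in the gas phase, energies are told in electronic energy and a barrier is measured from the complex of the two partners, save where something else is named. The bond orders are of Wiberg's kind, in the IAO basis and the charges are IAO charges.

The pairs of atoms to look at are C3 with C8 and C5 with C2. 25% of the way along the stretch of the path in which the bonds change, the electronic energy at B3LYP-D3(BJ)/def2-SVP in the gas phase lies 12.3 kcal/mol above the complex of the two partners; C3-C8 measures 2.51 Å (bond order 0.18), C5-C2 measures 2.44 Å (0.21).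

Where does the transition state lie? 26% of the stretch of the path in which the bonds change lies before the transition state.

How high is the barrier? The calculation finds a barrier that comes to 12.3 kcal/mol above the complex of the two partners, in electronic energy at B3LYP-D3(BJ)/def2-SVP in the gas phase, and next to it stands a barrier that comes to 13.6 kcal/mol above the complex of the two partners, in electronic energy at ωB97M-V/def2-TZVP//B3LYP-D3(BJ)/def2-SVP in the gas phase.

How far have the bond changes come at the transition state? Judged by how far the bond changes have come at the transition state, 20% on average (under 40% early, over 60% late), the transition state is early; the per cent of the stretch says where it lies on the way, which is another measure. The path has a single stage.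

Then look again at the pairs C3 with C8 and C5 with C2. 96% of the way along the stretch of the path in which the bonds change, the electronic energy at B3LYP-D3(BJ)/def2-SVP in the gas phase lies 69.5 kcal/mol below the complex of the two partners; C3-C8 measures 1.65 Å (bond order 0.98), C5-C2 measures 1.61 Å (0.99).

The point at 96% of that stretch is not the path's end: its energy stands 17.6 kcal/mol above the minimum at the product end of the path. The step has a reaction energy that comes to -87.1 kcal/mol between the minima at the two ends of the path, in electronic energy at B3LYP-D3(BJ)/def2-SVP in the gas phase.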